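`O/[CH:1]=[C:3](\O)[CH:7]=[O:8]`

Which bonds have to be made and broken among C1, C3, C7 and O8 in `O/[CH:1]=[C:3](\O)[CH:7]=[O:8]>>O[C@H:1]1[O:8][CH:7]=[C:3]1O`? The bonds that change in this step: a carbon-oxygen bond forms, a carbon-carbon single bond becomes a double bond, a carbon-carbon double bond becomes a single bond and a carbon-oxygen double bond becomes a single bond; the members of its class, steps that start from one molecule, drawn from a public data set and recomputed here, share this pattern. Membership goes by the changing bonds and by which of them share an atom, not by what else the molecule bears; the largest member has 8 non-hydrogen atoms.

Which labels carry these changes? C1-O8 is the new bond, joining the aldehyde oxygen O8 to the chain end C1. C3-C1 drops to a single bond, C3-C7 rises to a double bond and C7-O8 drops to a single bond. None of the bonds is lost.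

What does the starting molecule hold at these atoms? It is an open chain of three carbons. C1 bears a hydrogen and a hydroxyl group and is doubly bonded to C3. C3 bears a second hydroxyl group and is singly bonded to C7. C7 is an aldehyde carbon: it bears a hydrogen and is doubly bonded to O8.

What is new in the product? It has a ring of four atoms, three carbons and one oxygen, with a double bond inside the ring between C3 and C7. C1 now bears two oxygens, the ring oxygen O8 and its hydroxyl group, beside its hydrogen. C1 is now a stereocentre.

In this class one molecule passes through the saddle point; level, geometries and harmonic frequencies: B3LYP-D3(BJ)/def2-SVP, gas phase; both barriers count from the minimum at the reactant end of the path. The energy that vibrations keep at absolute zero, the zero-point energy, differs between starting point and saddle point: that difference is added to the electronic barrier. In electronic energy the barrier is 46.5 kcal/mol, with zero-point energy 46.1 kcal/mol: this step's correction comes to -0.4 kcal/mol. The class is counted over 108 steps: their median correction is -0.9 kcal/mol, and four in five of them fall between -1.6 kcal/mol and -0.3 kcal/mol; the step told here lies inside that range. With 0.9 kcal/mol taken off, the electronic barrier met the barrier with zero-point energy within 0.7 kcal/mol in at least four of five counted steps; the same serves for a further step of the class. Here: 45.6 kcal/mol with the median correction, 46.1 kcal/mol by the calculation: 0.5 kcal/mol apart, inside the margin.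

How often such an estimate holds was counted on some computed cases of the class; for further cases it may hold less often.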